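`C1CCC(=[S:7])CC1.C[C@:3]1(C(F)(F)F)[O:9][O:5]1`

The first molecule has a six-membered carbon ring. One ring carbon bears a double bond to the sulfur S7, and methylene groups flank that carbon. The second molecule has a three-membered ring of one carbon and two oxygens. Its carbon C3 carries a methyl group and a trifluoromethyl group, and its oxygens O9 and O5 are bonded to each other.

What changes from left to right? The reaction as drawn is `C1CCC(=[S:7])CC1.C[C@:3]1(C(F)(F)F)[O:9][O:5]1>>C1CCC(=[S:7]=[O:9])CC1.C[C:3](C(F)(F)F)=[O:5]`.

As drawn, from left to right, this step is an oxidation of a thiocarbonyl compound at sulfur to a sulfine by a dioxirane.

S7-O9 forms, O9-O5 breaks and O9-C3 breaks, and O5-C3 rises to a double bond.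

What should the structures lead one to anticipate? One would expect the sulfur lone pair to attack O9 as a soft and eager nucleophile. The forecaster reasoned that the trifluoromethyl group would make that oxygen strongly electrophilic. The forecaster concluded that the substituents should push the barrier down. As for the energy of the step, the forecaster reasoned that a weak peroxide bond and a ring carbon-oxygen bond would give way to a carbonyl double bond and a sulfur-oxygen bond. The forecaster expected the step to run downhill. It reasoned that the sulfur-oxygen bond of the sulfine would keep the energy released somewhat in check.

How high is the saddle point? Here the level is ωB97M-V/def2-TZVP//B3LYP-D3(BJ)/def2-SVP in the gas phase, energies are told in electronic energy and a barrier is measured from the separated molecules, save where something else is named. The calculation finds a barrier of 5.4 kcal/mol above the separated molecules, in electronic energy at ωB97M-V/def2-TZVP//B3LYP-D3(BJ)/def2-SVP in the gas phase. The blind forecast of 7.0 kcal/mol for the barrier in electronic energy above the separated molecules at ωB97M-V/def2-TZVP//B3LYP-D3(BJ)/def2-SVP in the gas phase proved 1.6 kcal/mol too high, which counts as a hit.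

What does the same saddle point cost in other kinds of energy? Next in line is a barrier of 5.5 kcal/mol above the separated molecules, in electronic energy with zero-point energy at ωB97M-V/def2-TZVP//B3LYP-D3(BJ)/def2-SVP in the gas phase. The enthalpy of activation is the heat content of the saddle point minus that of the separated molecules, with zero-point and thermal motion included. For this kind of energy the path shows a barrier of 5.7 kcal/mol above the separated molecules, in enthalpy at ωB97M-V/def2-TZVP//B3LYP-D3(BJ)/def2-SVP in the gas phase. The harmonic treatment brings a barrier of 17.9 kcal/mol above the separated molecules, in free energy (harmonic, 1 atm) at ωB97M-V/def2-TZVP//B3LYP-D3(BJ)/def2-SVP in the gas phase. At B3LYP-D3(BJ)/def2-SVP in the gas phase, free energy (harmonic, 1 atm) in place of electronic energy raises the barrier, counted from the separated molecules, by 12.5 kcal/mol. Treating the low modes after Grimme yields a barrier of 18.9 kcal/mol above the separated molecules, in free energy (low modes after Grimme, 1 atm) at ωB97M-V/def2-TZVP//B3LYP-D3(BJ)/def2-SVP in the gas phase. A change of standard state leaves two further values, a barrier of 16.0 kcal/mol above the separated molecules, in free energy (harmonic, 1 M) at ωB97M-V/def2-TZVP//B3LYP-D3(BJ)/def2-SVP in the gas phase and a barrier of 17.1 kcal/mol above the separated molecules, in free energy (low modes after Grimme, 1 M) at ωB97M-V/def2-TZVP//B3LYP-D3(BJ)/def2-SVP in the gas phase.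

Where does the step lead? The step has a reaction energy of -56.7 kcal/mol between the separate, relaxed molecules of the two sides, in electronic energy at ωB97M-V/def2-TZVP//B3LYP-D3(BJ)/def2-SVP in the gas phase. The blind forecast of -58.0 kcal/mol for the reaction energy in electronic energy between the separate, relaxed molecules of the two sides at ωB97M-V/def2-TZVP//B3LYP-D3(BJ)/def2-SVP in the gas phase proved 1.3 kcal/mol too low, which counts as a hit. The path has a reaction energy of -61.5 kcal/mol between the minima at the two ends of the path, in electronic energy at ωB97M-V/def2-TZVP//B3LYP-D3(BJ)/def2-SVP in the gas phase. It also has a reaction energy of -52.6 kcal/mol between the minima at the two ends of the path, in electronic energy at B3LYP-D3(BJ)/def2-SVP in the gas phase.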